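The forecaster's first thought concerned the alkyne in this reaction: `O=C(N/N=C/c1ccc(Cl)cc1)c1ccc(-c2nc3ccccc3n2C[C:9]#[CH:1])cc1.C1CCC([N:5]=[N+:7]=[N-:2])CC1>>O=C(N/N=C/c1ccc(Cl)cc1)c1ccc(-c2nc3ccccc3n2C[c:9]2[cH:1][n:5](C3CCCCC3)[n:7][n:2]2)cc1`. This is a cycloaddition of an azide to a terminal alkyne that gives the 1,4-triazole. The forecaster was given the drawings, the changing bonds, the method and the questions, and no number.

In the drawn reactants, C1 and C9 share a triple bond. C1 is the terminal alkyne carbon and bears a hydrogen, while C9 is joined to a methylene group on a benzimidazole nitrogen. The azide is a chain of three nitrogens: N5 bears the cyclohexyl ring, N7 stands in the centre with a formal positive charge, and N2 is the terminal atom with a formal negative charge. The far end of the substrate carries a chlorophenyl group, and no bond there changes. In the product, C1-N5 and C9-N2 are new bonds. The product carries a five-membered triazole ring.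

The forecaster reasoned that the alkyne would be only weakly activated. It reasoned that the methylene group would separate the alkyne from the benzimidazole ring. Only a mild inductive pull from the ring nitrogen should reach it. The cyclohexyl group was thought to offer no special electronic help. The forecaster reasoned that this group should cost little because N5 would meet the small hydrogen-bearing carbon C1. The forecaster judged that the azide would have to bend substantially. It judged that the alkyne would have to bend away from linearity. The forecaster argued that this distortion should supply the main part of the barrier. Orbital interaction was thought to offset it only partly. The forecaster inferred a single figure for the barrier from these costs.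

For the forming bonds the forecaster expected C9-N2 to be the shorter at the transition state and C1-N5 the longer. It reasoned that the cyclohexyl group would encumber N5. The forecaster thought that the terminal nitrogen N2 could approach freely. The forecaster expected this despite the substituent at C9.

Now the calculation. Barriers count from the complex of both partners, in gas-phase electronic energy. The coordinates and energies were produced by a neural network potential named OrbMol v2. The potential mimics ωB97M-V with def2-TZVPD. A small network trained on related steps at the potential's target DFT level corrected both geometries and energies.

The calculation assigns this step a 23.0 kcal/mol barrier. The blind forecast of 22.0 kcal/mol for the barrier lies 1.0 kcal/mol under the calculated value. The step as a whole comes with a reaction energy of -72.7 kcal/mol, between the two end minima. A single arrangement and conformer of the partners was followed, and a lower one may exist.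

The geometry of the saddle point comes next. GFN2-xTB yielded charges and Wiberg bond orders. Between the alkyne carbons the structure shows a C1-C9 bond order of 2.59 at the saddle. Within the azide chain it shows an N5-N7 bond order of 1.48 and an N7-N2 bond order of 2.08. The new bonds carry a C1-N5 bond order of 0.26 and a C9-N2 bond order of 0.26.

The distances complete the picture, with a C1-N5 separation of 2.14 Å at the saddle point. The forecast of 2.20 Å for C1-N5 is 0.06 Å longer than the calculated value. The other new bond shows C9-N2 measuring 2.16 Å at the saddle. The guess of 2.08 Å for C9-N2 is 0.08 Å shorter than the calculated value.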